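`CC(=O)C[S:5]C.C1CC[CH:8]([Cl:1])C1`

Let us stand at the board and look at the two molecules as drawn. On the left we have a sulfide: S5 carries a methyl group on one side and a methylene on the other, and that methylene leads straight to a ketone carbonyl. The second molecule is a cyclopentane ring with one chlorine on it. C8 is the ring carbon that holds Cl1, and it keeps one hydrogen. We write the whole step out: `CC(=O)C[S:5]C.C1CC[CH:8]([Cl:1])C1>>CC(=O)C[S@@+:5](C)[CH:8]1CCCC1.[Cl-:1]`. As drawn, from left to right, this step is a bimolecular alkylation of a sulfide by an alkyl halide to a sulfonium salt. Two bonds change: S5-C8 forms and C8-Cl1 breaks. On the right, S5 bears a positive charge and the chloride stands alone as an anion, so two neutral molecules have become a pair of ions.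

What should we look for in the climb? The forecaster reasoned that the ketone should make the sulfur a slightly weaker donor than in a simple dimethyl sulfide. It thought a secondary ring carbon would react more slowly than a methyl or primary one. The forecaster expected only a moderate penalty from the ring, whose carbon could flatten with ease. The forecaster expected chloride to push the barrier up as only a fair leaving group. For the far side of the step, the forecaster reasoned that making ions from neutrals has a cost. It expected the products to stay clearly above the reactants even with help from the surrounding medium.

How high is the saddle point, then? Before any energy goes on the board we fix our terms: unless something else is named, an energy here is an electronic energy at ωB97M-V/def2-TZVP on geometries from B3LYP-D3(BJ)/ma-def2-SVP (with p functions on hydrogen) in a conductor-like polarizable continuum model of acetonitrile, and a barrier is counted from the separated molecules; the geometries were optimised in that medium too. The calculation finds a barrier of 23.3 kcal/mol in electronic energy above the separated molecules at ωB97M-V/def2-TZVP//B3LYP-D3(BJ)/ma-def2-SVP (with p functions on hydrogen) in a conductor-like polarizable continuum model of acetonitrile. The blind forecast of 28.0 kcal/mol for the barrier in electronic energy above the separated molecules at ωB97M-V/def2-TZVP//B3LYP-D3(BJ)/ma-def2-SVP (with p functions on hydrogen) in a conductor-like polarizable continuum model of acetonitrile came out 4.7 kcal/mol too high.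

That is the bare electronic energy, and we can now walk through the other kinds of energy for the same saddle point. Zero-point energy comes next, and with it we write a barrier of 22.6 kcal/mol in electronic energy with zero-point energy above the separated molecules at ωB97M-V/def2-TZVP//B3LYP-D3(BJ)/ma-def2-SVP (with p functions on hydrogen) in a conductor-like polarizable continuum model of acetonitrile. Enthalpy is the next entry on the board, at a barrier of 23.1 kcal/mol in enthalpy above the separated molecules at ωB97M-V/def2-TZVP//B3LYP-D3(BJ)/ma-def2-SVP (with p functions on hydrogen) in a conductor-like polarizable continuum model of acetonitrile. Free energy is where we pause, starting from a barrier of 33.2 kcal/mol in free energy (harmonic, 1 atm) above the separated molecules at ωB97M-V/def2-TZVP//B3LYP-D3(BJ)/ma-def2-SVP (with p functions on hydrogen) in a conductor-like polarizable continuum model of acetonitrile. With the low modes after Grimme, we write a barrier of 35.0 kcal/mol in free energy (low modes after Grimme, 1 atm) above the separated molecules at ωB97M-V/def2-TZVP//B3LYP-D3(BJ)/ma-def2-SVP (with p functions on hydrogen) in a conductor-like polarizable continuum model of acetonitrile.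

A standard state is the reference concentration or pressure at which each dissolved molecule is counted when its free energy is quoted. Staying with harmonic modes and changing that reference, we arrive at a barrier of 31.3 kcal/mol in free energy (harmonic, 1 M) above the separated molecules at ωB97M-V/def2-TZVP//B3LYP-D3(BJ)/ma-def2-SVP (with p functions on hydrogen) in a conductor-like polarizable continuum model of acetonitrile. The low modes after Grimme at that same reference give a barrier of 33.1 kcal/mol in free energy (low modes after Grimme, 1 M) above the separated molecules at ωB97M-V/def2-TZVP//B3LYP-D3(BJ)/ma-def2-SVP (with p functions on hydrogen) in a conductor-like polarizable continuum model of acetonitrile.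

Now we hold the kind of energy still and turn to the method. Keeping the structures of the saddle point and of the minima on both sides as B3LYP-D3(BJ)/ma-def2-SVP (with p functions on hydrogen) gave them, the barrier in electronic energy above the separated molecules in a conductor-like polarizable continuum model of acetonitrile is 13.5 kcal/mol at B3LYP-D3(BJ)/ma-def2-SVP (with p functions on hydrogen), 16.9 kcal/mol at B3LYP-D3(BJ)/def2-TZVP, 24.7 kcal/mol at M06-2X/def2-TZVP and 23.3 kcal/mol at ωB97M-V/def2-TZVP.

Where does the step lead? The path ends with a reaction energy of -0.6 kcal/mol in electronic energy between the minima at the two ends of the path at ωB97M-V/def2-TZVP//B3LYP-D3(BJ)/ma-def2-SVP (with p functions on hydrogen) in a conductor-like polarizable continuum model of acetonitrile. The geometry's own method records a reaction energy of -4.2 kcal/mol in electronic energy between the minima at the two ends of the path at B3LYP-D3(BJ)/ma-def2-SVP (with p functions on hydrogen) in a conductor-like polarizable continuum model of acetonitrile. The two sides stand apart at a reaction energy of 2.9 kcal/mol in electronic energy between the separate, relaxed molecules of the two sides at ωB97M-V/def2-TZVP//B3LYP-D3(BJ)/ma-def2-SVP (with p functions on hydrogen) in a conductor-like polarizable continuum model of acetonitrile. The blind forecast of 12.0 kcal/mol for the reaction energy in electronic energy between the separate, relaxed molecules of the two sides at ωB97M-V/def2-TZVP//B3LYP-D3(BJ)/ma-def2-SVP (with p functions on hydrogen) in a conductor-like polarizable continuum model of acetonitrile came out 9.1 kcal/mol too high.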